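`CS[C:9](=[S:1])[O:4][CH2:2][C@@H:7](C)C(F)(F)F`

The bonds at stake are H7-S1, H7-C7 and C2-O4, in this reaction: `CS[C:9](=[S:1])[O:4][CH2:2][C@@H:7](C)C(F)(F)F>>CS[C:9]([SH:1])=[O:4].C[C:7](C(F)(F)F)=[CH2:2]`. The step drawn here, read from left to right, is a Chugaev elimination. H7-S1 forms, H7-C7 breaks and C2-O4 breaks. The starting molecule is built around C9, which carries a methylthio group, a double bond to S1 and a single bond to O4. O4 is bonded to the methylene carbon C2, and C2 is joined to C7. C7 is a stereocentre as drawn, and besides C2 it bears H7, a methyl group and a trifluoromethyl group. On the right stand two separate molecules. In one, C9 bears a methylthio group, a double bond to O4 and a single bond to S1, and the former H7 sits on S1 as a thiol hydrogen. The other is an alkene, with a methylene end at C2 and both the methyl and the trifluoromethyl group on C7. H7 passes from C7 to S1. The loss of C2-O4 cuts the starting molecule in two. C7-C2 rises to a double bond, O4-C9 rises to a double bond, and C9-S1 drops to a single bond. The alkene has no stereocentre at C7. Each reaction energy is taken between the separate, relaxed molecules of the two sides; the energies are electronic, in the gas phase; both levels are run on one set of geometries, from B3LYP-D3(BJ)/def2-SVP. From B3LYP/def2-SVP to B3LYP-D3(BJ)/def2-SVP this step's reaction energy goes from 8.9 kcal/mol to 15.2 kcal/mol; that is a shift of +6.3 kcal/mol. Among the 148 steps counted for this class, the median shift is +7.6 kcal/mol and eight of ten fall between +5.4 kcal/mol and +10.0 kcal/mol; this step, one of those counted, lies inside that span. For a further step in this class, the class's rule gives that step's reaction energy at B3LYP-D3(BJ)/def2-SVP as the one at B3LYP/def2-SVP plus 7.6 kcal/mol, usually to within 2.4 kcal/mol, as far as that span reaches from the median; the margin is on the shift between the two levels alone, not on how accurate either level is. This step by the rule: 8.9 kcal/mol plus 7.6 kcal/mol comes to 16.5 kcal/mol; at B3LYP-D3(BJ)/def2-SVP the calculation gives 15.2 kcal/mol, 1.3 kcal/mol away, inside the margin.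

How often such an estimate holds was counted on some computed cases of the class; for further cases it may hold less often.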